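Bonds to be made and broken in `Clc1ccc([C:5]2=[CH:6][C@H:4]3[CH:9]=[CH:10][C@@H:11]2[CH2:8][CH2:3]3)cc1>>Clc1ccc(-[c:5]2[cH:6][cH:4][cH:9][cH:10][cH:11]2)cc1.[CH2:8]=[CH2:3]`: the two that break are C4-C3 and C11-C8, and the bonds that gain or give up bond order sit around them.

The step drawn here, read from left to right, is a retro-Diels-Alder loss of an alkene from a bicyclooctadiene to an arene.

The reactant has two bridgehead carbons, C4 and C11, each with one hydrogen, joined by three two-carbon bridges. One bridge is C6 and C5, drawn with a double bond: C6 is bound to C4 and bears one hydrogen, and C5 is bound to C11 and bears the chlorophenyl group, whose chlorine stands para to the ring bond at C5. None of the bonds of that chlorophenyl ring is among those that change. The second bridge is C9 and C10, also drawn with a double bond: C9 is bound to C4, C10 is bound to C11, and each bears one hydrogen. The third bridge is saturated: two methylene carbons, C3 on C4 and C8 on C11, joined by the single bond C8-C3. Any two bridges with the two bridgeheads make a six-membered ring, three such rings in all. Both bridgeheads are drawn as stereocentres.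

C4-C3 and C11-C8 are the only links between the saturated bridge and the rest of the molecule, and both break. C8-C3 rises to a double bond, and C3 and C8 leave as ethene, each a methylene end. In the remaining ring, C4-C6, C4-C9, C5-C11 and C11-C10, single as drawn, gain double-bond character, while C6-C5 and C10-C9 give up part of theirs. C5, C6, C4, C9, C10 and C11 are now a new benzene ring, with a hydrogen on each carbon except C5, which keeps the chlorophenyl group through a single bond, and the product has no stereocentre.

In this class one molecule passes through the saddle point; level, geometries and harmonic frequencies: B3LYP-D3(BJ)/def2-SVP; an ideal gas, 298.15 K, 1 atm; barriers count from the reactant at its lowest located minimum. Added here are the changes in zero-point energy and thermal enthalpy and the entropy term, which is minus the temperature times the change in entropy. A correction of -3.0 kcal/mol leads from 29.4 kcal/mol in electronic energy to 26.4 kcal/mol in free energy. One molecule keeps its translation and nearly all its rotation: the entropy term alone comes to -0.6 kcal/mol. 113 reactions counted for the class: a median correction of -3.0 kcal/mol, four in five between -3.4 kcal/mol and -2.7 kcal/mol; here it lies inside that range. What to try on a further reaction of the class: take off 3.0 kcal/mol, allow a margin of 0.4 kcal/mol; at least four cases in five stayed inside that. Here: 26.4 kcal/mol with the median correction, 26.4 kcal/mol by the calculation: 0.0 kcal/mol apart, inside the margin.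

How often such an estimate holds was counted on some computed cases of the class; for further cases it may hold less often.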